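`c1ccc(O[C@@H:4](Cc2ccccc2)C(=O)O)cc1C(F)(F)F.C1(c2c(C([N:8]1[O:6])=O)cccc2)=O`

Take C4-H4 and H4-O6, the bonds you have to watch in this reaction: `c1ccc(O[C@@H:4](Cc2ccccc2)C(=O)O)cc1C(F)(F)F.C1(c2c(C([N:8]1[O:6])=O)cccc2)=O>>FC(F)(F)c1cccc(O[C:4](C(O)=O)Cc2ccccc2)c1.[OH:6][N:8]1C(c2ccccc2C1=O)=O`. C4-H4 breaks and H4-O6 forms, so H4 leaves C4 for O6. Read left to right, the step is a hydrogen atom transfer to the phthalimide N-oxyl radical.

What sits on the reacting atoms? C4 carries a carboxylic acid group, a methylene linked to a phenyl ring, and an oxygen linked to a benzene ring that bears a trifluoromethyl group. O6 is bonded to N8, and N8 stands between two carbonyl groups. That imide ring has five members and is fused to a benzene ring.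

So what do you want to know? Begin with the bond to hydrogen on the carbon side. Your reference is C4-H4 at 1.09 Å in the path's first minimum. And what do you see at the saddle point, with H4 between C4 and O6? The optimised structure has lengths of 1.23 Å for H4-O6 and 1.33 Å for C4-H4 at the saddle. For comparison, take the new bond in the product, where the computation returns H4-O6 of length 0.97 Å at the product end.

What about N8-O6, next to the oxygen that takes up H4? Side by side, the structures have N8-O6 at 1.25 Å at the reactant end, N8-O6 at 1.32 Å in the transition state and N8-O6 at 1.37 Å at the product end.

Now you can turn to the energies. For these, note that the zero is the complex of the two partners, with gas-phase electronic energy. Both geometries and energies were produced by the neural network potential OrbMol v2. The potential imitates ωB97M-V/def2-TZVPD. A small network taught on like steps at the potential's target DFT level adjusted the electronic energies and left the geometries unchanged. How high is the climb to the transition state? The calculation shows a barrier of 21.3 kcal/mol. And where does the step finish? You are left with a reaction energy that comes to 7.2 kcal/mol, from start to end of the path, where the products lie together as one complex. The start is one located arrangement of the partners, in one conformer, which need not be the lowest. The electronic energies include no zero-point energy, while a hydrogen moves in this step.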